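What is "the barrier" of the step `C[Si](C)(C)[C:8]1=[CH:2][O:4][C:3]1(C)C>>C[Si](C)(C)[C:8](=[C:3](C)C)[CH:2]=[O:4]`, given that one saddle point can be quoted as several correct numbers?

O4-C3 has to break. O4-C2 rises to a double bond, C8-C3 rises to a double bond, and C2-C8 drops to a single bond. The trimethylsilyl group stands on C8, the two methyl groups stand on C3, and C2 carries a hydrogen. As drawn, from left to right, this step is a four-electron ring opening of a 2H-oxete.

Four questions stay open. How high does the saddle point stand above the reactant? How far does that figure move from one kind of energy to the next? How far does it move from one level of theory to another on the same geometries? And where does the step lead?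

A convention comes first: the level is ωB97M-V/def2-TZVP//B3LYP-D3(BJ)/def2-SVP in the gas phase and the energies are given in electronic energy, unless something else is named; a barrier is counted from the reactant at its lowest located minimum. The bare electronic energy puts the step at a barrier of 27.4 kcal/mol at ωB97M-V/def2-TZVP//B3LYP-D3(BJ)/def2-SVP in the gas phase, in electronic energy, above the reactant at its lowest located minimum.

Zero-point energy is the first addition, and with it the calculation arrives at a barrier of 25.5 kcal/mol at ωB97M-V/def2-TZVP//B3LYP-D3(BJ)/def2-SVP in the gas phase, in electronic energy with zero-point energy, above the reactant at its lowest located minimum. The level of the geometries offers the same comparison. At B3LYP-D3(BJ)/def2-SVP in the gas phase, electronic energy with zero-point energy in place of electronic energy lowers the barrier, counted from the reactant at its lowest located minimum, by 1.9 kcal/mol. Enthalpy comes next, with a barrier of 25.6 kcal/mol at ωB97M-V/def2-TZVP//B3LYP-D3(BJ)/def2-SVP in the gas phase, in enthalpy, above the reactant at its lowest located minimum. At B3LYP-D3(BJ)/def2-SVP in the gas phase, enthalpy in place of electronic energy lowers the barrier, counted from the reactant at its lowest located minimum, by 1.8 kcal/mol. Free energy is the next kind, and the harmonic treatment gives a barrier of 25.0 kcal/mol at ωB97M-V/def2-TZVP//B3LYP-D3(BJ)/def2-SVP in the gas phase, in free energy (harmonic, 1 atm), above the reactant at its lowest located minimum. At B3LYP-D3(BJ)/def2-SVP in the gas phase, free energy (harmonic, 1 atm) in place of electronic energy lowers the barrier, counted from the reactant at its lowest located minimum, by 2.4 kcal/mol.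

In the treatment of low modes after Grimme, the entropy of each vibration lies between that of a harmonic oscillator and that of a free rotor, the softer vibrations standing closer to the rotor, while zero-point energy and enthalpy stay harmonic. With that treatment the step stands at a barrier of 25.2 kcal/mol at ωB97M-V/def2-TZVP//B3LYP-D3(BJ)/def2-SVP in the gas phase, in free energy (low modes after Grimme, 1 atm), above the reactant at its lowest located minimum. At B3LYP-D3(BJ)/def2-SVP in the gas phase, free energy (low modes after Grimme, 1 atm) in place of electronic energy lowers the barrier, counted from the reactant at its lowest located minimum, by 2.2 kcal/mol.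

The last variation in the kind of energy is the standard state. The harmonic treatment then gives a barrier of 25.0 kcal/mol at ωB97M-V/def2-TZVP//B3LYP-D3(BJ)/def2-SVP in the gas phase, in free energy (harmonic, 1 M), above the reactant at its lowest located minimum. The treatment after Grimme gives a barrier of 25.2 kcal/mol at ωB97M-V/def2-TZVP//B3LYP-D3(BJ)/def2-SVP in the gas phase, in free energy (low modes after Grimme, 1 M), above the reactant at its lowest located minimum.

Now the structures stay fixed and only the method behind the energies changes. Level after level on the same structures (the saddle point and the minima on both sides, from B3LYP-D3(BJ)/def2-SVP), the barrier in electronic energy above the reactant at its lowest located minimum in the gas phase reads 24.0 kcal/mol at B3LYP-D3(BJ)/def2-SVP, 29.9 kcal/mol at M06-2X/def2-TZVP, 26.9 kcal/mol at ωB97X-D/6-311+G(d,p) and 27.4 kcal/mol at ωB97M-V/def2-TZVP. Two shifts take the level of the geometries as their reference. Going from B3LYP-D3(BJ)/def2-SVP to M06-2X/def2-TZVP//B3LYP-D3(BJ)/def2-SVP, in electronic energy in the gas phase, raises the barrier, counted from the reactant at its lowest located minimum, by 5.9 kcal/mol. Going from B3LYP-D3(BJ)/def2-SVP to ωB97X-D/6-311+G(d,p)//B3LYP-D3(BJ)/def2-SVP, in electronic energy in the gas phase, raises the barrier, counted from the reactant at its lowest located minimum, by 2.9 kcal/mol.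

The remaining question concerns the product, where C8-C3 is drawn as a double bond and O4-C2 belongs to an aldehyde group. The step has a -17.3 kcal/mol reaction energy at B3LYP-D3(BJ)/def2-SVP in the gas phase, in electronic energy, between the minima at the two ends of the path. It also has a -12.6 kcal/mol reaction energy at ωB97M-V/def2-TZVP//B3LYP-D3(BJ)/def2-SVP in the gas phase, in electronic energy, between the minima at the two ends of the path.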